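We start from what the forecaster can see: the drawn structures and the list of bonds that change. It cannot see a single number of the calculation. Let us put the step on the board: `COC(=O)[N-:7]/[N+:6](C)=[N:1]/C.CC(=O)[C:4]#[CH:2]>>COC(=O)[N:7]1[N:6](C)[N:1](C)[C:4](C(C)=O)=[CH:2]1`.

The step drawn here, read from left to right, is a 1,3-dipolar cycloaddition of an azimine to an alkyne.

Partner A is `C/[N:1]=[N+:6](\C)[N-:7]C(=O)OC`, which bears N1, N6 and N7, and partner B is `[CH:2]#[C:4]C(C)=O`, which bears C2 and C4.

Let us read the drawing atom by atom. In partner A, N7 carries the formal negative charge and the methoxycarbonyl group. N6 carries the formal positive charge and a methyl group, and N1 carries the second methyl group. In partner B, C4 carries the acetyl group and C2 is the terminal carbon with its hydrogen. Two bonds form, N1-C4 and N7-C2. N1-N6 is drawn double on the left and single on the right, and C4-C2 is drawn triple on the left and double on the right. The product as drawn, `COC(=O)N1C=C(C(C)=O)N(C)N1C`, has a five-membered ring.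

Now we follow the forecaster's reasoning. The forecaster reasoned that N7 should be the nucleophilic end of the dipole. It reasoned that C2 should be the electrophilic carbon, since the acetyl group would pull electron density toward itself. It expected N1 to be a weaker nucleophile than N7. The forecaster concluded that N7-C2 should be clearly the shorter forming bond at the transition state and that N1-C4 should stay long. The forecaster argued that an anionic end on the dipole and a strongly activated alkyne should give a small frontier-orbital gap and a low barrier. It expected ring closure to release a great deal of energy, and it reasoned that the saddle point should therefore come early with both forming bonds still long.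

Now we go to the saddle point itself. The optimised structure has a single imaginary frequency of 346i cm-1. Let us take the bond at the terminal carbon: the calculation has N7-C2 at 1.89 Å at the transition state. The forecast of 2.10 Å for N7-C2 came out 0.21 Å too long. At the acetyl-bearing carbon, the computed structure has N1-C4 at 2.67 Å. The forecast of 2.45 Å for N1-C4 came out 0.22 Å too short. For scale, the calculation has N7-C2 at 1.40 Å at the product end of the path and N1-C4 at 1.41 Å.

How far have these bonds come? A word on terms: by bond order is meant the Wiberg bond order in the IAO basis, by charge the IAO charge, at B3LYP-D3(BJ)/def2-SVP. We write an N7-C2 bond order of 0.45 at the transition state beside an N1-C4 bond order of 0.14. In terms of progress, N7-C2 has covered 41% of the way to its product bond order, while N1-C4 has covered 13% of the way to its product bond order. On average the two forming bonds stand at 27% of their change in bond order. The blind forecast that the transition state would be early holds: this is an early transition state.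

The two drawn multiple bonds show an N1-N6 bond order of 1.50 at the transition state and a C4-C2 bond order of 2.38. Along the path the bonds change in one stage, and the calculation gives a synchronicity of 0.48 at the transition state. In the imaginary mode, N7-C2 makes up 91% of the stretching of the two forming bonds in the imaginary mode, and N1-C4 makes up 9% of the stretching of the two forming bonds in the imaginary mode. On N7 we write -0.33 e on N7 at the reactant end of the path and -0.20 e on N7 at the transition state. On N1 the pair is -0.19 e on N1 at the reactant end of the path and -0.14 e on N1 at the transition state.

We turn to the energies, where energies are given in electronic energy at ωB97M-V/def2-TZVP//B3LYP-D3(BJ)/def2-SVP in the gas phase, unless something else is named, and a barrier is counted from the separated molecules. The whole step comes to a reaction energy of -69.6 kcal/mol in electronic energy between the separate, relaxed molecules of the two sides at ωB97M-V/def2-TZVP//B3LYP-D3(BJ)/def2-SVP in the gas phase. What does it cost to reach the saddle-point shapes? The electronic distortion energy of partner B at B3LYP-D3(BJ)/def2-SVP in the gas phase, 8.5 kcal/mol, is larger than that of partner A, 4.2 kcal/mol. Between the two partners in those shapes, the calculation has an electronic interaction energy of -17.1 kcal/mol between the two distorted partners at the transition state at B3LYP-D3(BJ)/def2-SVP in the gas phase. For the climb itself, the computed result is a barrier in electronic energy above the separated molecules at ωB97M-V/def2-TZVP//B3LYP-D3(BJ)/def2-SVP in the gas phase that comes to 4.0 kcal/mol. The blind forecast of 12.0 kcal/mol for the barrier in electronic energy above the separated molecules at ωB97M-V/def2-TZVP//B3LYP-D3(BJ)/def2-SVP in the gas phase came out 8.0 kcal/mol too high.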